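Trace the reaction `Clc1ccc([C:5]#[N+:6][S-:3])cc1.OC[C:9]#[CH:2]>>OC[c:9]1[s:3][n:6][c:5](-c2ccc(Cl)cc2)[cH:2]1` from its reactant end to its product end, and state how high the barrier is and where the transition state lies.

At the reactant end stand `[S-:3][N+:6]#[C:5]c1ccc(Cl)cc1` and `[CH:2]#[C:9]CO`, two separate molecules. In the sulfur compound, a para-chlorophenyl ring carries C5, C5 is triply bonded to N6, and N6 is bonded to S3; N6 bears the formal positive charge and S3 the formal negative charge. In the alkyne, C9 and C2 are joined by a triple bond; C9 bears the hydroxymethyl group and C2 bears a hydrogen.

The product `OC[c:9]1[cH:2][c:5](-c2ccc(Cl)cc2)[n:6][s:3]1` holds a ring of five atoms. Two bonds form, C5-C2 and S3-C9, so C5, N6, S3, C9 and C2 close up into that ring. Each alkyne carbon gains one new partner, and so does each end of the sulfur compound, C5 and S3. S3 and N6 stay bonded to each other inside the ring, and C2 keeps its hydrogen. The chlorophenyl ring stays on C5 and the hydroxymethyl group stays on C9. C5-N6 and C2-C9, both triple as drawn on the left, stand as ring bonds on the right.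

The step drawn here, read from left to right, is a 1,3-dipolar cycloaddition of a nitrile sulfide to an alkyne.

Unless something else is named, an energy here is an electronic energy at B3LYP-D3(BJ)/def2-SVP in the gas phase, and a barrier is counted from the complex of the two partners. The bond orders are of Wiberg's kind, in the IAO basis.

The two distances to watch are C5-C2 and S3-C9: 1% into the stretch of the path in which the bonds change, the electronic energy at B3LYP-D3(BJ)/def2-SVP in the gas phase stands at 11.5 kcal/mol above the complex of the two partners; C5-C2 is 2.59 Å long (bond order 0.06), S3-C9 is 2.99 Å long (0.06).

How high is the barrier to joining C5 to C2 and S3 to C9? The calculation gives a 15.1 kcal/mol barrier in electronic energy above the complex of the two partners at B3LYP-D3(BJ)/def2-SVP in the gas phase. Beside it stands a 16.0 kcal/mol barrier in electronic energy above the complex of the two partners at ωB97M-V/def2-TZVP//B3LYP-D3(BJ)/def2-SVP in the gas phase.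

Where on the path does the transition state lie? The transition state lies at 22% of the stretch of the path in which the bonds change.

How far have the bond changes come at that point? Judged by how far the bond changes have come at the transition state, 18% on average (under 40% early, over 60% late), the transition state is early; the per cent of the stretch says where it lies on the way, which is another measure. The path runs in one stage.

What lengths and bond orders do C5-C2 and S3-C9 reach on the product side of the transition state? 75% into the stretch of the path in which the bonds change, the electronic energy at B3LYP-D3(BJ)/def2-SVP in the gas phase stands at 33.6 kcal/mol below the complex of the two partners; C5-C2 is 1.53 Å long (bond order 1.07), S3-C9 is 2.21 Å long (0.89).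

The point at 75% of that stretch is not the path's end: its energy stands 39.0 kcal/mol above the minimum at the product end of the path. The step comes with a reaction energy in electronic energy between the minima at the two ends of the path at B3LYP-D3(BJ)/def2-SVP in the gas phase that comes to -72.6 kcal/mol. This step's reaction energy is better taken from ωB97M-V/def2-TZVP, which on the same geometries gives -81.2 kcal/mol.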